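`NC(N)[CH2:8][CH2:9][NH2:7]`

The forecaster thought first of what C9 would be left with once the fragments part. What do the drawn structures say about that? The reactant `[NH2:7][CH2:9][CH2:8]C(N)N` has a carbon chain in which C9 carries the amino nitrogen N7, the hydrogen H9 and the methylene carbon C8. In the step, C8-C9 breaks, C9-H9 breaks and C8-H9 forms, which gives `[CH-:9]=[NH2+:7]` and `[CH3:8]C(N)N`. The three reacting atoms C8, C9 and H9 make a ring of three at the transition state.

The forecaster reasoned that C9 would end as a carbon with only two partners. It reasoned that the sole support for this carbon would come from the lone pair on N7. The forecaster held that the two amino groups on the neighbour of C8 would do nothing for the reacting centre. It argued that two bonds would be given up for one new bond to hydrogen and a dative contribution from nitrogen. The forecaster pictured a hydrogen bridging two carbons that are themselves moving apart, and it judged such an arrangement to be poorly bonded. On the barrier it therefore expected a very costly climb. On the look of the saddle point the forecaster expected a late one, close to the separated fragments. It expected H9 to stand roughly midway, and it guessed that H9 would already be closer to C8 than to C9.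

What has to be known to test this? The place of the hydrogen comes up at once. For the geometry the calculation gives 1.48 Å for C8-H9 and 1.21 Å for C9-H9 and 2.35 Å for C8-C9 at the transition state. For reference, it places C9-H9 at 1.10 Å at the reactant end of the path and C8-C9 at 1.54 Å. Which carbon holds H9 at the saddle point? In the calculated geometry, C8-H9 at the transition state, 1.48 Å, is longer than C9-H9, 1.21 Å. The guess that H9 would already be closer to C8 than to C9 does not hold.

Distances alone do not say how far the bonding has changed, and a second measure is needed. For that measure, charges are IAO charges and bond orders are Wiberg bond orders in the IAO basis. The calculation finds that C8-H9 has covered 31% of the way to its product bond order at the transition state, and that C9-H9 has covered 32% of the way to its product bond order. What of the carbon-carbon bond? Here C8-C9 has covered 49% of the way to its product bond order. Over the set, the three forming and breaking bonds have made 38% of their change in bond order on average. What of the bond to nitrogen? There the calculation gives a bond order of 1.39 for C9-N7. Does the change come in separate phases? According to the calculation, the path has a single stage.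

Where does the charge go while the hydrogen crosses? On the receiving carbon the calculation gives a charge of -0.27 e on C8 at the reactant end of the path and then a charge of -0.40 e on C8 at the transition state. On the carbon that gives the hydrogen up it gives a charge of -0.12 e on C9 at the reactant end of the path and a charge of -0.24 e on C9 at the transition state.

Only now does the question of height arise, and it needs a convention: the level is B3LYP-D3(BJ)/def2-SVP in the gas phase and the energies are given in electronic energy, unless something else is named; a barrier is counted from the minimum at the reactant end of the path. The calculation gives a 77.7 kcal/mol barrier in electronic energy above the minimum at the reactant end of the path at B3LYP-D3(BJ)/def2-SVP in the gas phase. For the step from end to end it gives a reaction energy of 47.5 kcal/mol in electronic energy between the minima at the two ends of the path at B3LYP-D3(BJ)/def2-SVP in the gas phase.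

The guesses can now be taken one at a time. On the height: the blind forecast of 85.0 kcal/mol for the barrier in electronic energy above the minimum at the reactant end of the path at B3LYP-D3(BJ)/def2-SVP in the gas phase came out 7.3 kcal/mol too high. On the place of the saddle point along the path: the blind forecast that the transition state would be late does not hold: the saddle point is early. On the new bond to hydrogen: the blind forecast of 1.35 Å for C8-H9 at the transition state came out 0.13 Å too short, which counts as a hit. On the old bond to hydrogen: the forecast of 1.40 Å for C9-H9 came out 0.19 Å too long.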